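The bicyclic frame stays the same on both sides of the step: a benzene ring carrying chlorine shares an edge with a six-membered ring, and that ring holds a ketone, a methylene group, a ring nitrogen and a stereocentre bonded to the nitrogen. The ketone carbon is bonded directly to the benzene ring, the chlorine sits para to the nitrogen, and the nitrogen bears a methoxycarbonyl group. The change lies in the side chain on the stereocentre and around the metal, as the drawing sets out: `[CoH:6]<-1(<-[P:4](c2ccccc2)(c2ccccc2)c2ccccc2)(<-[C-]#[O+])(<-[C-:5]#[O+])<-[CH2:1]=[CH:3]1[C@@H]1CC(=O)c2cc(Cl)ccc2N1C(OC)=O>>[Co:6](<-[C-]#[O+])([CH2:1][CH2:3][C@@H]1CC(=O)c2cc(ccc2N1C(=O)OC)Cl)(<-[C-:5]#[O+])<-[P:4](c1ccccc1)(c1ccccc1)c1ccccc1`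

The step is a hydride shift from cobalt to the inner carbon of a bound alkene. On the left, C1 and C3 form the alkene, held side-on by Co6, and H6 is bonded to Co6. On the other side of the drawing, C1 is an alkyl carbon bonded to Co6, and C3 is a methylene carbon between C1 and the stereocentre. In the starting complex Co6 bears triphenylphosphine and two carbon monoxide ligands. Atom C5 belongs to one carbonyl ligand and P4 to the phosphine. Which ligand lies across the metal from the hydride? On Co6, P4 starts opposite H6. C3-H6 forms while Co6-H6 and Co6-C3 turn into an agostic contact. OrbMol v2 (a neural network potential) yielded energies and structures; OrbMol v2 approximates ωB97M-V/def2-TZVPD, and a small network taught at this level on similar steps corrected energies and geometries alike.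

The drawing leaves several matters open. How does the alkene have to sit before H6 can reach C3? The alkene starts turned across the bond from Co6 to H6 and must line up on the way. Does the metal let go of H6 and C3 once the new bond stands? The drawing leaves it out, but at the end H6 and C3 are still held by Co6, an agostic contact. Which spin state do the points of the path share? All three points were computed with paired spins, as a singlet. Do other arrangements around the metal enter the picture? Forms with the ligands rearranged were not computed.

The migrating hydrogen comes first. Co6-H6 runs from 1.46 Å through 1.49 Å at the top to 1.61 Å, and C3-H6 moves from 1.62 Å at the top to 1.24 Å at the finish. The angle Co6-H6-C3 measures 85° at the top. What does the metal do with C3 meanwhile? At the outset Co6-C3 is 2.09 Å, at the top 2.10 Å, at the finish 2.13 Å. What becomes of the alkene link and its outer carbon? C3-C1 is 1.39 Å at the outset, 1.41 Å at the top and 1.47 Å at the finish, and at the top Co6-C1 is 2.05 Å, at the finish 1.98 Å. How do the remaining ligands respond? Co6-P4 is 2.23 Å at the outset, 2.18 Å at the top and 2.14 Å at the finish, and at the outset Co6-C5 is 1.77 Å, at the top 1.80 Å, at the finish 1.82 Å.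

The scale is gas-phase electronic energy, from the starting minimum. The step demands a climb of 5.7 kcal/mol to the saddle point. The path began from one initial conformer. The end lies 2.6 kcal/mol above the start. Zero-point energy is left out of the electronic energies, and a hydrogen moves in this step. The earlier and later steps of the cycle were not computed. The drawing fixed which carbon ends on cobalt, and the calculation did not choose it.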